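`CCC(=O)[C:4](COC/[CH:5]=[CH:2]/[CH:6]=[CH2:8])=[CH2:7]`

Let us start with what sits on the reacting atoms. C4 carries a ketone group with an ethyl group beyond its carbonyl, a methylene of the tether, and a double bond to the methylene C7. C5 carries the other tether methylene and a double bond to C2. C2 is bonded to C6, and C6 has a double bond to the methylene end C8. An oxygen stands between the two tether methylenes, so three atoms link C4 and C5. Here is the step as drawn: `CCC(=O)[C:4](COC/[CH:5]=[CH:2]/[CH:6]=[CH2:8])=[CH2:7]>>CCC(=O)[C@@:4]12COC[C@H:5]1[CH:2]=[CH:6][CH2:8][CH2:7]2`.

As drawn, from left to right, this step is an intramolecular Diels-Alder reaction.

Bonds C8-C7 and C5-C4 form. C6-C2 rises to a double bond, while C8-C6, C2-C5 and C7-C4 each drop to a single bond. The right-hand structure holds a five-membered ring with the oxygen in it, fused to a six-membered carbon ring.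

The forecaster reasoned that the ketone group would polarize the C7-C4 double bond and leave C7 as the electron-poor end. It argued that the plain methylene end C8 should be the natural partner for C7. It reasoned that C4 would be turning into a fully substituted carbon and that this should keep C5-C4 the longer contact at the saddle point. The forecaster concluded that C8-C7 would change before C5-C4. It pictured a single stage for the whole event. The forecaster reasoned that the short tether would add to the barrier and that conjugation with the ketone would help. It expected a central transition state, roughly midway along the path.

Before we walk the path, we need two conventions. Barriers are counted from the minimum at the reactant end of the path; unless something else is named they are given in electronic energy, in the gas phase, at B3LYP-D3(BJ)/def2-SVP. Bond orders are Wiberg bond orders in the IAO basis and charges are IAO charges.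

We begin with the distances C8-C7 and C5-C4: at 25% of the stretch of the path in which the bonds change the electronic energy at B3LYP-D3(BJ)/def2-SVP in the gas phase is 13.1 kcal/mol above the minimum at the reactant end of the path, with C8-C7 at 2.51 Å (bond order 0.15), C5-C4 at 2.52 Å (0.10).

On this path the transition state is trans, and the ketone carbonyl group is s-cis to the C7-C4 double bond. Where does the transition state lie? The transition state lies at 45% of the stretch of the path in which the bonds change. The blind forecast that the transition state would be central does not hold: judged by how far the bond changes have come, the transition state is early.

How high is the climb? The saddle point stands at a barrier in electronic energy above the minimum at the reactant end of the path at B3LYP-D3(BJ)/def2-SVP in the gas phase that comes to 16.7 kcal/mol. Beside it we set a barrier in electronic energy above the minimum at the reactant end of the path at ωB97M-V/def2-TZVP//B3LYP-D3(BJ)/def2-SVP in the gas phase that comes to 21.1 kcal/mol. On the height itself, the blind forecast of 22.0 kcal/mol for the barrier in electronic energy above the minimum at the reactant end of the path at B3LYP-D3(BJ)/def2-SVP in the gas phase was 5.3 kcal/mol too high.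

Do C8-C7 and C5-C4 change together or one after the other? C8-C7 reaches half of its change at 51% of the stretch of the path in which the bonds change. C5-C4 reaches half of its change at 63% of that stretch. The blind forecast that C8-C7 would change before C5-C4 along the path has the numbers leaning for it: they put C8-C7 ahead, though not by enough on every measure for a firm call. For the overall form of the path, the forecast that the path would run in one stage holds: along the path the bonds change in one stage.

Now we read C8-C7 and C5-C4 once more: at 73% of the stretch of the path in which the bonds change the electronic energy at B3LYP-D3(BJ)/def2-SVP in the gas phase is 2.8 kcal/mol above the minimum at the reactant end of the path, with C8-C7 at 1.79 Å (bond order 0.85), C5-C4 at 2.07 Å (0.59).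

The point at 73% of that stretch is not the path's end: its energy stands 29.9 kcal/mol above the minimum at the product end of the path. The whole step has a reaction energy of -27.1 kcal/mol in electronic energy between the minima at the two ends of the path at B3LYP-D3(BJ)/def2-SVP in the gas phase.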